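Start where nothing has changed yet: two separate molecules lying side by side. One is `[CH:7]#[N+:8][NH-:1]`, a chain of three heavy atoms, with the carbon C7 at one end, the nitrogen N1 at the other, and N8 between them. As drawn, N8 carries a formal positive charge and N1 a formal negative one. The other is `CS(=O)(=O)/[CH:9]=[CH:4]/C`, an alkene whose carbon C9 bears the methylsulfonyl group and whose carbon C4 bears a methyl group, the two groups trans across the double bond.

The product is `CS(=O)(=O)[C@H:9]1[CH:7]=[N:8][NH:1][C@@H:4]1C`, a five-membered ring. Reading the labels across the arrow tells what has to happen. C7-C9 forms, and N1-C4 forms. C9-C4 drops to a single bond, and the triple bond drawn for C7-N8 becomes a double bond in the ring. The sulfonyl group ends up on the ring carbon next to C7, and the methyl group on the ring carbon next to N1. At the transition state the reacting atoms form a ring of five atoms.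

That leaves several things open for somebody who wants to picture this reaction. How high is the climb? Where on the path does the top lie? Do the two new bonds close one after the other, or as a pair?

Two conventions are needed to follow the path. On the energies, barriers are counted from the complex of the two partners; unless something else is named they are given in electronic energy, in the gas phase, at B3LYP-D3(BJ)/def2-SVP. On the bonds, the bond orders are of Wiberg's kind, in the IAO basis.

Now walk from the reactant end and look at the two gaps that have to close, carbon to carbon on one side and nitrogen to carbon on the other. The calculation finds that 25% into the stretch of the path in which the bonds change, the electronic energy at B3LYP-D3(BJ)/def2-SVP in the gas phase stands at 8.2 kcal/mol above the complex of the two partners; C7-C9 is 2.52 Å long (bond order 0.13), N1-C4 is 2.44 Å long (0.16).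

The next thing to look for is the top of the hill. In the calculation, the transition state comes at 38% of the stretch of the path in which the bonds change. The height there comes out as a 9.5 kcal/mol barrier in electronic energy above the complex of the two partners at B3LYP-D3(BJ)/def2-SVP in the gas phase. A second energy evaluation on the same geometries gives a 9.7 kcal/mol barrier in electronic energy above the complex of the two partners at ωB97M-V/def2-TZVP//B3LYP-D3(BJ)/def2-SVP in the gas phase.

Then comes the question of sequence, which matters for how one draws the arrows. Here the computed answer is that along the path N1-C4 and C7-C9 change together.

What remains is the product end, where the ring is closing and the same two contacts can be read once again, along with the energy. On the computed path, 98% into the stretch of the path in which the bonds change, the electronic energy at B3LYP-D3(BJ)/def2-SVP in the gas phase stands at 41.6 kcal/mol below the complex of the two partners; C7-C9 is 1.61 Å long (bond order 0.94), N1-C4 is 1.63 Å long (0.90).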